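On seeing `CS[C:9](=[S:7])[O:6][CH2:8][C@@H:5](C)C(F)(F)F>>CS[C:9]([SH:7])=[O:6].C[C:5](C(F)(F)F)=[CH2:8]`, the forecaster thought of a single cyclic passage in which S7 would take H5 from C5 while C8-O6 stretched and broke. The step drawn here, read from left to right, is a Chugaev elimination.

The drawing itself fixes the bookkeeping of the case. H5-S7 forms, and H5-C5 and C8-O6 break. C5-C8 rises to a double bond, O6-C9 rises to a double bond, and C9-S7 drops to a single bond. C5 bears a methyl group and a trifluoromethyl group, C8 is a methylene carbon joined to O6, and C9 carries a methylthio group.

The forecaster reasoned from these substituents toward a barrier. It argued that the trifluoromethyl group would pull electrons strongly from its place on C5. The hydrogen on C5 should then be less hydridic. The forecaster reasoned that a partial positive charge near C8 would sit uneasily on a primary carbon with no alkyl branching. It expected both effects to push the barrier above that of a plain primary alkyl analogue. The forecaster judged that the methyl group on C5 and the methylthio group on C9 would give small relief.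

The forecaster then turned to the geometry of the saddle point. It pictured C8-O6 stretched past a normal single bond and still short of broken. H5 was expected to sit between C5 and S7, with H5-C5 stretched and the hydrogen partway to the sulfur. With the hydrogen motion partly advanced and the carbon-oxygen bond partway broken, the transition state should be central.

The discussion can now pass to the calculation, and first to its terms. Unless something else is named, an energy here is an electronic energy at B3LYP-D3(BJ)/def2-TZVP on geometries from B3LYP-D3(BJ)/def2-SVP in the gas phase, and a barrier is counted from the reactant at its lowest located minimum. For the climb from `CSC(=S)OC[C@@H](C)C(F)(F)F`, the calculation gives a barrier of 38.4 kcal/mol in electronic energy above the reactant at its lowest located minimum at B3LYP-D3(BJ)/def2-TZVP//B3LYP-D3(BJ)/def2-SVP in the gas phase. The blind forecast of 41.0 kcal/mol for the barrier in electronic energy above the reactant at its lowest located minimum at B3LYP-D3(BJ)/def2-TZVP//B3LYP-D3(BJ)/def2-SVP in the gas phase lies 2.6 kcal/mol over the calculated value. With `CSC(=O)S` and `C=C(C)C(F)(F)F` as the separate products, the balance of the step is an 8.6 kcal/mol reaction energy in electronic energy between the separate, relaxed molecules of the two sides at B3LYP-D3(BJ)/def2-TZVP//B3LYP-D3(BJ)/def2-SVP in the gas phase.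

The saddle point is a true one, with a single imaginary frequency of 671i cm-1, and the path has a single stage. Its reacting atoms H5, S7, C9, O6, C8 and C5 form a ring of six atoms. Within the imaginary mode, H5-C5 makes up 48% of the stretching of the three forming and breaking bonds in the imaginary mode, and H5-S7 makes up 45% of the stretching of the three forming and breaking bonds in the imaginary mode. C8-O6 makes up 7% of the stretching of the three forming and breaking bonds in the imaginary mode.

The geometry can be taken bond by bond, beginning at the carbon that gives up its hydrogen. The optimised structures have H5-C5 measuring 1.10 Å at the reactant end of the path and H5-C5 measuring 1.28 Å at the transition state. The forecast of 1.35 Å for H5-C5 is 0.07 Å longer than the calculated value and counts as a hit. On the oxygen side stand C8-O6 measuring 1.43 Å at the reactant end of the path and C8-O6 measuring 2.00 Å at the transition state. The forecast of 1.95 Å for C8-O6 is 0.05 Å shorter than the calculated value and counts as a hit. On the sulfur side the path runs through H5-S7 measuring 1.73 Å and ends with H5-S7 measuring 1.35 Å at the product end of the path.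

Lengths alone leave open how far each bond has come, and that question needs bond orders. The bond orders are of Wiberg's kind, in the IAO basis and the charges are IAO charges, at B3LYP-D3(BJ)/def2-SVP. The saddle point has H5-S7 with a bond order of 0.39 at the transition state, H5-C5 with a bond order of 0.51 and C8-O6 with a bond order of 0.36. Elsewhere in the ring it has C5-C8 with a bond order of 1.31, O6-C9 with a bond order of 1.50 and C9-S7 with a bond order of 1.28. The bond order of C8-O6 at the transition state, 0.36, is smaller than that of H5-C5, 0.51.

For the oxygen, the charges are O6 with a charge of -0.30 e at the reactant end of the path and O6 with a charge of -0.40 e at the transition state. For the sulfur, they are S7 with a charge of -0.19 e at the reactant end of the path and S7 with a charge of -0.15 e at the transition state.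

Progress can be stated bond by bond: H5-S7 has covered 39% of the way to its product bond order, and H5-C5 has covered 44% of the way to its product bond order. In the same reckoning, C8-O6 has covered 60% of the way to its product bond order. The three forming and breaking bonds have made 48% of their change in bond order on average. At the transition state, H5-C5 and H5-S7 are about equally far along, and C8-O6 is further along than H5-C5 at the transition state. The blind forecast that the transition state would be central holds: the transition state is central. With the geometries unchanged, a better level, ωB97M-V/def2-TZVP, gives this step a barrier of 45.8 kcal/mol.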